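`COC(=O)[N-:9]/[N+:5](C)=[N:2]/C.FC(F)[C:4]#[CH:8]`

Two bonds have to be made here, N2-C4 and N9-C8, and as drawn nothing has to be broken outright. What changes among the bonds already there is this: N2-N5 drops to a single bond, and the triple bond C4-C8 ends up as the double bond of the ring. The reaction as drawn is `COC(=O)[N-:9]/[N+:5](C)=[N:2]/C.FC(F)[C:4]#[CH:8]>>COC(=O)[N:9]1[N:5](C)[N:2](C)[C:4](C(F)F)=[CH:8]1`.

The step drawn here, read from left to right, is a 1,3-dipolar cycloaddition of an azimine to an alkyne.

Read the left-hand partner from one end to the other. N9 carries the methoxycarbonyl group and the negative charge, N5 in the middle carries a methyl group and the positive charge, and N2, joined to N5 by the double bond, carries the second methyl group. On the alkyne, C4 carries the difluoromethyl group, and C8 is the open end with its single hydrogen. In the drawn product, N9, N5, N2, C4 and C8 make up a ring of five atoms, and the formal charges are gone. For a chemist who wants this ring, the connections are what count: C4, with its difluoromethyl group, ends up on N2, and C8 keeps its hydrogen and ends up on N9, the nitrogen with the methoxycarbonyl group.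

A word on the terms used from here on: barriers are counted from the complex of the two partners; unless something else is named they are given in electronic energy, in the gas phase, at B3LYP-D3(BJ)/def2-SVP. By bond order is meant the Wiberg bond order in the IAO basis.

The atoms to watch are N2 and C4 on one side, N9 and C8 on the other, and there at 25% of the stretch of the path in which the bonds change the electronic energy at B3LYP-D3(BJ)/def2-SVP in the gas phase is 10.4 kcal/mol above the complex of the two partners, with N2-C4 at 2.40 Å (bond order 0.15), N9-C8 at 2.31 Å (0.17).

Where does the transition state lie? The transition state comes at 42% of the stretch of the path in which the bonds change. Judged by how far the bond changes have come, the transition state is early.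

How high is that summit for anyone planning this reaction? The calculation gives a barrier of 12.7 kcal/mol in electronic energy above the complex of the two partners at B3LYP-D3(BJ)/def2-SVP in the gas phase. Beside it stands a barrier of 14.6 kcal/mol in electronic energy above the complex of the two partners at ωB97M-V/def2-TZVP//B3LYP-D3(BJ)/def2-SVP in the gas phase.

Do the two new bonds change together, or one after the other? N2-C4 is half changed at 59% of the stretch of the path in which the bonds change, and N9-C8 is half changed at 54% of that stretch.

How many stages does the path have? The path has a single stage.

Back to N2, C4, N9 and C8 once more: at 98% of the stretch of the path in which the bonds change the electronic energy at B3LYP-D3(BJ)/def2-SVP in the gas phase is 32.6 kcal/mol below the complex of the two partners, with N2-C4 at 1.51 Å (bond order 1.03), N9-C8 at 1.49 Å (0.97).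

At 98% of that stretch the path is not yet at its end: the energy there lies 17.8 kcal/mol above the minimum at the product end of the path. For the whole step the calculation finds a reaction energy in electronic energy between the minima at the two ends of the path at B3LYP-D3(BJ)/def2-SVP in the gas phase that comes to -50.4 kcal/mol.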